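`COC(=O)[CH2:8][C:3]1([N+:4](=[O:9])[O-:5])CCC1`

In the reactant, C3 belongs to a four-membered ring together with three methylene carbons, and it carries the nitro group through the C3-N4 bond. Its neighbour C8 is a methylene carbon that bears H8 and the ester group. The step runs `COC(=O)[CH2:8][C:3]1([N+:4](=[O:9])[O-:5])CCC1>>COC(=O)[CH:8]=[C:3]1CCC1.[N:4](=[O:9])[OH:5]`. The step drawn here, read from left to right, is a five-centre loss of nitrous acid from a nitroalkane. Two bonds break, H8-C8 and C3-N4, and one forms, H8-O5. C8-C3 rises to a double bond. Oxygen O5 of the nitro group takes up H8, and the two products are `COC(=O)C=C1CCC1` and `O=NO`.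

The saddle point between these two sides has the ester carbonyl group s-cis to the forming C8-C3 double bond. It and the minima on both sides were optimised at B3LYP-D3(BJ)/def2-SVP in the gas phase, and each other level named below is a single point on those geometries. Two questions stand open. How high is the barrier at each level, and what does the whole reaction come to there? And how far does each barrier lie from the number at the level of the geometries?

Unless something else is named, barriers are counted from the reactant at its lowest located minimum and given in electronic energy, in the gas phase, at B3LYP-D3(BJ)/def2-SVP. The optimised structures give a 40.6 kcal/mol barrier in electronic energy above the reactant at its lowest located minimum at B3LYP-D3(BJ)/def2-SVP in the gas phase. The reaction as a whole comes with a 25.6 kcal/mol reaction energy in electronic energy between the separate, relaxed molecules of the two sides at B3LYP-D3(BJ)/def2-SVP in the gas phase.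

Next stands the level with the same basis set and the dispersion term left out, which has a 40.0 kcal/mol barrier in electronic energy above the reactant at its lowest located minimum at B3LYP/def2-SVP//B3LYP-D3(BJ)/def2-SVP in the gas phase. Its partner for the whole reaction is a 19.6 kcal/mol reaction energy in electronic energy between the separate, relaxed molecules of the two sides at B3LYP/def2-SVP//B3LYP-D3(BJ)/def2-SVP in the gas phase. At B3LYP-D3(BJ)/def2-SVP, in electronic energy, the D3(BJ) dispersion term moves the barrier, counted from the reactant at its lowest located minimum, by 0.6 kcal/mol: the two values count as about the same.

The basis set is the next thing to change. Another basis set on the same geometries yields a 41.9 kcal/mol barrier in electronic energy above the reactant at its lowest located minimum at B3LYP/6-31G(d)//B3LYP-D3(BJ)/def2-SVP in the gas phase. Beside it stands an 18.8 kcal/mol reaction energy in electronic energy between the separate, relaxed molecules of the two sides at B3LYP/6-31G(d)//B3LYP-D3(BJ)/def2-SVP in the gas phase. In electronic energy in the gas phase, the change from B3LYP-D3(BJ)/def2-SVP to B3LYP/6-31G(d)//B3LYP-D3(BJ)/def2-SVP raises the barrier, counted from the reactant at its lowest located minimum, by 1.3 kcal/mol.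

With the dispersion term back in place, a further basis set brings a 39.1 kcal/mol barrier in electronic energy above the reactant at its lowest located minimum at B3LYP-D3(BJ)/def2-TZVP//B3LYP-D3(BJ)/def2-SVP in the gas phase. For the whole reaction the calculation has an 18.6 kcal/mol reaction energy in electronic energy between the separate, relaxed molecules of the two sides at B3LYP-D3(BJ)/def2-TZVP//B3LYP-D3(BJ)/def2-SVP in the gas phase. In electronic energy in the gas phase, the change from B3LYP-D3(BJ)/def2-SVP to B3LYP-D3(BJ)/def2-TZVP//B3LYP-D3(BJ)/def2-SVP lowers the barrier, counted from the reactant at its lowest located minimum, by 1.5 kcal/mol.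

Two further levels remain, each with a functional of its own. The first of them gives a 41.3 kcal/mol barrier in electronic energy above the reactant at its lowest located minimum at PBE0-D3(BJ)/def2-TZVP//B3LYP-D3(BJ)/def2-SVP in the gas phase. The reaction as a whole there carries a 24.4 kcal/mol reaction energy in electronic energy between the separate, relaxed molecules of the two sides at PBE0-D3(BJ)/def2-TZVP//B3LYP-D3(BJ)/def2-SVP in the gas phase. In electronic energy in the gas phase, the change from B3LYP-D3(BJ)/def2-SVP to PBE0-D3(BJ)/def2-TZVP//B3LYP-D3(BJ)/def2-SVP moves the barrier, counted from the reactant at its lowest located minimum, by 0.7 kcal/mol: the two values count as about the same. The second comes out with a 43.7 kcal/mol barrier in electronic energy above the reactant at its lowest located minimum at ωB97X-D/6-311+G(d,p)//B3LYP-D3(BJ)/def2-SVP in the gas phase. Its counterpart for the whole reaction is a 23.2 kcal/mol reaction energy in electronic energy between the separate, relaxed molecules of the two sides at ωB97X-D/6-311+G(d,p)//B3LYP-D3(BJ)/def2-SVP in the gas phase. In electronic energy in the gas phase, the change from B3LYP-D3(BJ)/def2-SVP to ωB97X-D/6-311+G(d,p)//B3LYP-D3(BJ)/def2-SVP raises the barrier, counted from the reactant at its lowest located minimum, by 3.1 kcal/mol.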